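The forecaster saw the two drawn sides of the step, the list of bonds that change, and the level and medium at which an answer was wanted. It saw no geometry, no energy and no bond order. The step itself is `C=N[C:7](/C=[C:9](/C)[CH2:4][OH:2])=[O:5]>>[O:2]=[CH2:4].C=N[C:7]1([OH:5])C=[C:9]1C`. The starting material `C=N[C:7](=[O:5])/C=[C:9](/C)[CH2:4][OH:2]` carries a hydroxymethyl group on C9 and a carbonyl group at C7, with a single carbon between C7 and C9. On the drawn structures four bonds must change. O2-H2 breaks and O5-H2 forms, which moves the hydroxyl hydrogen to the carbonyl oxygen. C4-C9 breaks and releases `C=O`. C7-C9 forms and closes a three-membered ring that keeps one double bond, giving `C=NC1(O)C=C1C`. The reacting atoms make up a ring of six.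

From these structures the forecaster reasoned that everything about the product would be costly in energy. It pointed to the small unsaturated ring, and it argued that the conjugation of the starting material would be given up. It thought that a hydroxyl oxygen in place of a carbonyl would add to the cost. In the forecaster's view the release of a small carbonyl fragment would not make up for this in electronic energy. The forecaster reasoned that the carbon framework would have to bend back on itself to bring C7 and C9 within reach. It therefore expected a transition state close to the product in character. C7-C9 should then be largely made, though it was expected to stay longer than the final ring bond. The hydrogen was expected to sit essentially on O5, only slightly stretched from a normal hydroxyl bond. The forecaster argued that the barrier would have to lie above the reaction energy, and that the developing ring and the hydrogen shift would add their own cost.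

The geometry comes before the energies. The calculation locates a saddle point with a single imaginary frequency of 302i cm-1, and the path runs in one stage. At that point it gives C7-C9 at 1.99 Å and O5-H2 at 1.01 Å and C4-C9 at 2.42 Å and O2-H2 at 1.64 Å at the transition state. For reference, the new ring bond ends as C7-C9 at 1.48 Å at the product end of the path, and the new hydroxyl bond as O5-H2 at 0.98 Å.

How far has each bond come? Here by bond order is meant the Wiberg bond order in the IAO basis, by charge the IAO charge, at B3LYP-D3(BJ)/def2-SVP. By the calculation, O5-H2 has made 87% of its change in bond order at the transition state, and O2-H2 has made 89% of its change in bond order. For the two carbon-carbon bonds, C4-C9 has made 74% of its change in bond order, while C7-C9 has made 38% of its change in bond order. By this measure C7-C9 falls short of the forecast that it would be largely made. Over the set, the four forming and breaking bonds have made 72% of their change in bond order on average. As for the sequence, along the path O2-H2 and O5-H2 change together, and along the path C4-C9 changes before C7-C9.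

The question of height remains, and it needs a convention: what follows is electronic energy at ωB97M-V/def2-TZVP on geometries from B3LYP-D3(BJ)/def2-SVP in the gas phase wherever nothing else is named, with each barrier counted from the minimum at the reactant end of the path. The calculation gives a reaction energy of 58.6 kcal/mol in electronic energy between the minima at the two ends of the path at ωB97M-V/def2-TZVP//B3LYP-D3(BJ)/def2-SVP in the gas phase. Across the functionals applied, on this one geometry the barrier in electronic energy above the minimum at the reactant end of the path in the gas phase comes to 82.4 kcal/mol at B3LYP-D3(BJ)/def2-SVP, 84.3 kcal/mol at M06-2X/def2-TZVP and 85.6 kcal/mol at ωB97M-V/def2-TZVP.

The verdicts can now be taken item by item. On the character of the saddle point: the blind forecast that the transition state would be late holds: this is a late transition state. On the closing ring bond: the blind forecast of 1.90 Å for C7-C9 at the transition state came out 0.09 Å too short, which counts as a hit. On the bond from hydrogen to the former carbonyl oxygen: the forecast of 1.05 Å for O5-H2 came out 0.04 Å too long, which counts as a hit. On the height: the blind forecast of 65.0 kcal/mol for the barrier in electronic energy above the minimum at the reactant end of the path at ωB97M-V/def2-TZVP//B3LYP-D3(BJ)/def2-SVP in the gas phase came out 20.6 kcal/mol too low.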